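Bonds to make and lose in `CC(=O)[N-:2][N+:7](C)=[CH2:5].COC[CH:4]=[CH2:3]>>COC[C@H:4]1[CH2:5][N:7](C)[N:2](C(C)=O)[CH2:3]1`: C5-C4 and N2-C3 are new, C5-N7 drops to a single bond, and C4-C3 drops to a single bond. No bond breaks outright. The step drawn here, read from left to right, is a 1,3-dipolar cycloaddition of an azomethine imine to an alkene. On the left, the dipole `[CH2:5]=[N+:7](C)[N-:2]C(C)=O` is a chain of three atoms, C5, N7 and N2. C5 is a methylene end, joined by a double bond to N7, which carries a methyl group and the formal positive charge. N2 carries the formal negative charge and an acetyl group. Its partner `[CH2:3]=[CH:4]COC` is an alkene: C3 is a methylene end, and C4 carries one hydrogen and the methoxymethyl group. The reacting ends are C5 and N2 on the dipole, C3 and C4 on the alkene. On the right, the product `COC[C@H:4]1[CH2:5][N:7](C)[N:2](C(C)=O)[CH2:3]1` is a five-membered ring of C4, C5, N7, N2 and C3, with N7 bonded to N2. Its drawing carries no formal charges. C4 is drawn as a stereocentre, the one stereocentre of the product. The geometries come from B3LYP-D3(BJ)/def2-SVP and stay the same at both levels; the energies are electronic, in the gas phase; reaction energies are differences between the separate, relaxed molecules of the two sides. From B3LYP-D3(BJ)/def2-SVP to ωB97M-V/def2-TZVP this step's reaction energy goes from -49.8 kcal/mol to -50.5 kcal/mol, a shift of -0.7 kcal/mol. Over 238 counted steps of this class, the median shift is -1.9 kcal/mol, with eight of ten between -2.9 kcal/mol and -0.7 kcal/mol; among those counted, this step lies at the upper end of that span. For a further step in this class, take 1.9 kcal/mol off the value at B3LYP-D3(BJ)/def2-SVP, and the result estimates that step's reaction energy at ωB97M-V/def2-TZVP, with a margin of 1.2 kcal/mol, that span's farthest reach from its median; that margin is on the change of level alone. On this step: -49.8 kcal/mol less 1.9 kcal/mol gives -51.7 kcal/mol; the calculation at ωB97M-V/def2-TZVP has -50.5 kcal/mol, a gap of 1.2 kcal/mol, inside the margin.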